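`Cc1cc(C)c(N2c3n(CC2)[c:7]([c:6](CC)n3)[C:5](=[O:1])[N:4]([CH2:2]C)[CH2:3]CC2CC2)c(c1)C`

You asked what really moves in this amide, so begin with what stays put on both sides of the step: a five-membered aromatic ring with two nitrogens, a second five-membered ring sharing one of its bonds, an ethyl group on C6, and a phenyl ring with three methyl groups on the nitrogen of that second ring, all drawn here: `Cc1cc(C)c(N2c3n(CC2)[c:7]([c:6](CC)n3)[C:5](=[O:1])[N:4]([CH2:2]C)[CH2:3]CC2CC2)c(c1)C`. No bond forms or breaks: this is a rotation around the carbon-nitrogen bond in a tertiary amide. The bond in question is C5-N4. On one end, C5 holds O1 and is bonded to C7 of the aromatic ring, which has C6 on one flank and a ring nitrogen on the other. On the other end, N4 holds an ethyl group through C2 and a chain ending in a cyclopropyl ring through C3. OrbMol v2 (a neural network potential) yielded both energies and geometries. Four questions stay open in the drawing. Which chain stands beside O1 at each end? What happens to C5-N4 and to the geometry at N4 along the way? Does the amide group hold its place against the aromatic ring, and does the chain on C3 join in? What does the passage cost?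

Take the chains first. In the form it leaves C3 stands on the side of O1, and in the form it reaches C2 does. At the transition state C3 and C2 straddle the carbonyl plane and lean toward O1. The torsion angle O1-C5-N4-C2 reads 60° at the saddle point, against about 155° in the form it leaves and about 10° in the form it reaches. The torsion O1-C5-N4-C3 is about -10° in the form it leaves, -70° in the transition state and about -155° in the form it reaches.

Now look at the amide group. C5-N4 is 1.37 Å in the form it leaves, 1.43 Å at the saddle point and 1.36 Å in the form it reaches. In the form it leaves C5-O1 is 1.23 Å, at the transition state 1.22 Å, in the form it reaches 1.23 Å. The angle sum at N4 moves from 358° through about 340° in the transition structure to 358°.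

Then come the neighbouring bonds. A turn about C7-C5 comes with the motion. In the form it leaves the twist about C7-C5 (zero when flat) is about 50°, at the saddle point about 0°, in the form it reaches about 45°. N4-C3 turns as well on the way.

The potential approximates ωB97M-V in def2-TZVPD. With the shapes in hand, we can turn to the energies. Barriers start from the first minimum, in gas-phase electronic energy. The passage takes a climb of 11.1 kcal/mol to the saddle point. A single starting conformer underlies the barrier. The end lies at 0.6 kcal/mol against the start, which counts as level. Just one of the two ways over the top was followed.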